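The question is how high the barrier of the step `Cl[C:5]([C@H:8](c1ccccc1)[CH2:1][CH:4]=[CH2:2])=[CH2:7]>>Cl/[C:5](=[CH:8]/c1ccccc1)[CH2:7][CH2:2][CH:4]=[CH2:1]` stands, and how that figure depends on the level of theory.

C8 carries the phenyl group and is bonded to C1 and C5. C5 carries the chlorine and is drawn double to C7. C1 is a methylene carbon joined to C4, and C4 is drawn double to the terminal C2. In the same step C2-C7 forms and C1-C8 breaks. C4-C1 rises to a double bond and C8-C5 rises to a double bond, while C2-C4 drops to a single bond and C5-C7 drops to a single bond.

The step drawn here, read from left to right, is a Cope rearrangement.

From these structures the forecaster reasoned that the phenyl group on C8 would stabilise the allylic character developing at that carbon. That should bring the barrier noticeably below that of an unsubstituted diene. The chlorine on C5 was thought to be a weaker perturbation with a small effect on the barrier. The forecaster reasoned that the product would gain a trisubstituted alkene conjugated with the phenyl ring. That gain in conjugation and substitution should make the step clearly downhill.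

In the calculation the reacting atoms form a ring of six atoms at the transition state, in a chair. As a convention for all that comes, unless the sentence names something else, read every energy as electronic energy at ωB97M-V/def2-TZVP on geometries from B3LYP-D3(BJ)/def2-SVP in the gas phase and every barrier as measured from the reactant at its lowest located minimum. The calculation places the step at a 37.2 kcal/mol barrier above the reactant at its lowest located minimum, in electronic energy at ωB97M-V/def2-TZVP//B3LYP-D3(BJ)/def2-SVP in the gas phase. Concerning this height, the blind forecast of 29.0 kcal/mol for the barrier in electronic energy above the reactant at its lowest located minimum at ωB97M-V/def2-TZVP//B3LYP-D3(BJ)/def2-SVP in the gas phase lies 8.2 kcal/mol under the calculated value.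

How far does the figure move when the structures stay put and the energy is taken at other levels? One set of structures, the saddle point and the minima on both sides as optimised at B3LYP-D3(BJ)/def2-SVP, gives a barrier in electronic energy above the reactant at its lowest located minimum in the gas phase of 30.8 kcal/mol at B3LYP-D3(BJ)/def2-SVP, 31.8 kcal/mol at B3LYP/6-31G(d), 30.5 kcal/mol at B3LYP-D3(BJ)/def2-TZVP, 34.5 kcal/mol at M06-2X/6-311+G(d,p) and 37.2 kcal/mol at ωB97M-V/def2-TZVP. Each value can then be set against the one from the level of the geometries. With B3LYP-D3(BJ)/def2-SVP as the reference, B3LYP/6-31G(d)//B3LYP-D3(BJ)/def2-SVP moves the barrier, counted from the reactant at its lowest located minimum, by no more than 1.0 kcal/mol, in electronic energy in the gas phase: the two values count as about the same. In a second pairing, with B3LYP-D3(BJ)/def2-SVP as the reference, B3LYP-D3(BJ)/def2-TZVP//B3LYP-D3(BJ)/def2-SVP moves the barrier, counted from the reactant at its lowest located minimum, by no more than 0.3 kcal/mol, in electronic energy in the gas phase: the two values count as about the same. In a third pairing, with B3LYP-D3(BJ)/def2-SVP as the reference, M06-2X/6-311+G(d,p)//B3LYP-D3(BJ)/def2-SVP gives a barrier, counted from the reactant at its lowest located minimum, that is 3.7 kcal/mol higher, in electronic energy in the gas phase.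

Where does the step lead? The path ends with a reaction energy of -3.8 kcal/mol between the minima at the two ends of the path, in electronic energy at ωB97M-V/def2-TZVP//B3LYP-D3(BJ)/def2-SVP in the gas phase. The calculation also has a reaction energy of -2.1 kcal/mol between the reactant and the product, each at its lowest located minimum, in electronic energy at ωB97M-V/def2-TZVP//B3LYP-D3(BJ)/def2-SVP in the gas phase. The path likewise carries a reaction energy of -5.3 kcal/mol between the minima at the two ends of the path, in electronic energy at B3LYP-D3(BJ)/def2-SVP in the gas phase. The blind forecast of -10.0 kcal/mol for the reaction energy in electronic energy between the reactant and the product, each at its lowest located minimum at ωB97M-V/def2-TZVP//B3LYP-D3(BJ)/def2-SVP in the gas phase lies 7.9 kcal/mol under the calculated value.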